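`CC[C:7]#[N+:6][CH2-:1].C[Si](C)(C)[C:8]#[CH:4]>>CC[C:7]1=[N:6][CH2:1][CH:4]=[C:8]1[Si](C)(C)C`

`CC[C:7]#[N+:6][CH2-:1].COc1ccc([C:8]#[CH:4])cc1>>CC[C:7]1=[N:6][CH2:1][CH:4]=[C:8]1c1ccc(OC)cc1`

The two reactions drawn here belong to one class: read from left to right, each is a 1,3-dipolar cycloaddition of a nitrile ylide to an alkyne.

Both reactions start from one and the same nitrile ylide, `CC[C:7]#[N+:6][CH2-:1]`. Its methylene end, C1, is drawn with the formal negative charge and is bonded to N6, which carries the formal positive charge; N6 is triple-bonded to C7, and C7 bears an ethyl group. The partner in both reactions is a terminal alkyne, whose triple bond joins C4, the carbon that carries the hydrogen, to C8. The trimethylsilyl member pairs the ylide with `[CH:4]#[C:8][Si](C)(C)C`, and the 4-methoxyphenyl member pairs it with `[CH:4]#[C:8]c1ccc(OC)cc1`. In both members, C7-C8 forms and C1-C4 forms. No bond breaks as drawn, and C8-C4 drops to a double bond. The one group that is changed stands directly on C8, an atom that gains a bond. In the trimethylsilyl member it is a silicon atom with three methyl groups; in the 4-methoxyphenyl member it is a benzene ring attached through one ring carbon, with a methoxy group para to that carbon. The products are `CC[C:7]1=[N:6][CH2:1][CH:4]=[C:8]1[Si](C)(C)C` for the trimethylsilyl member and `CC[C:7]1=[N:6][CH2:1][CH:4]=[C:8]1c1ccc(OC)cc1` for the 4-methoxyphenyl member. Each product contains a five-membered ring of one nitrogen and four carbons. That ring runs through C7, N6, C1, C4 and C8, with double bonds between C7 and N6 and between C4 and C8; the ethyl group stays on C7, and the changed group stays on the neighbouring C8.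

Gaps of 1.0 kcal/mol or less are left uncalled; a barrier means, for both members, the height above the separated molecules; no structure is optimised anew in the solvent model: the geometries are the gas-phase ones; the kind of energy and the level stay the same throughout: electronic energy, at B3LYP-D3(BJ)/def2-SVP.

In the gas phase, the trimethylsilyl member has a barrier of 2.4 kcal/mol and the 4-methoxyphenyl member one of 5.2 kcal/mol: the trimethylsilyl member has the lower barrier, by 2.8 kcal/mol.

In a conductor-like polarizable continuum model of toluene the calculation gives 3.4 kcal/mol for the trimethylsilyl member and 6.3 kcal/mol for the 4-methoxyphenyl member, a gap of 2.9 kcal/mol with the trimethylsilyl member as the lower.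

The change from the gas phase to the conductor-like model of toluene moves the trimethylsilyl member's barrier by +1.0 kcal/mol and the 4-methoxyphenyl member's by +1.1 kcal/mol; the gap, the 4-methoxyphenyl member's barrier less the trimethylsilyl member's, goes from +2.8 kcal/mol to +2.9 kcal/mol: a move of 0.1 kcal/mol.

With 136 pairs of 153 reactions of this class counted, a single barrier moves by a median of 1.0 kcal/mol, the gap of a pair by a median of 0.3 kcal/mol, signs left aside; eight of ten gaps stay within 0.5 kcal/mol; 99 of the pairs have a gap that is called in the gas phase: in the conductor-like model of toluene the order is kept in 94 of these, turned round in none and too close to call in 5; this pair is one of those counted.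

For a further pair of this class, the estimate of the gap in the conductor-like model of toluene is the gap in the gas phase, to within 0.5 kcal/mol in eight cases of ten; a single barrier is another matter: its median move, 1.0 kcal/mol, is at least twice the gap's, 0.3 kcal/mol; these numbers leave aside how near the continuum model comes to the truth.

This pair's own move of the gap, 0.1 kcal/mol, lies within the 0.5 kcal/mol that covers eight cases of ten; the order of the two holds, with the trimethylsilyl member the lower in the gas phase as in the conductor-like model of toluene.

How often such an estimate holds was counted on some computed cases of the class; for further cases it may hold less often.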